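The forecaster could see the two drawn structures, the list of bonds that change, the level of theory and the medium. It could see no energy, no distance and no bond order from the calculation.

The reactant is `CC(N)([C:3](C)=[O:2])[CH:5](N)[OH:6]` and the product is `CC(N)([CH:3](C)[OH:2])[C:5](N)=[O:6]`. In the reactant C3 is a ketone carbon, double-bonded to O2, and C5 carries an amino group, the hydrogen H5 and the hydroxyl group made of O6 and H6. One quaternary carbon sits between C3 and C5. In the product the former H5 stands on C3 and the former H6 on O2, C3 is single-bonded to O2, and C5 is double-bonded to O6. The two drawings differ as follows. C3-H5 forms. O2-H6 forms. C5-H5 breaks. O6-H6 breaks. The six atoms C3, H5, C5, O6, H6 and O2 make up the ring of the transition state.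

The forecaster reasoned that H5 would leave C5 as a hydride while H6 would go to O2 as a proton. It expected a strong driving force, because the new amide should be stabilised by its nitrogen lone pair. The forecaster thought that the nitrogen and the hydroxyl group on C5 would make that carbon a good hydride donor. The forecaster argued that the quaternary carbon would keep the two ends close. Against this, the forecaster judged that a hydride shift between two carbons in such a ring should be demanding, since the carbon-hydrogen-carbon arrangement would be bent and the heavy atoms would have to approach closely. From these reasons the forecaster inferred its barrier. The forecaster reasoned that a product lying below the reactant should give a transition state like the reactant. It expected H5 to be closer to C5 than to C3, so the new C3-H5 bond should be long. It also expected the proton to have moved little, so O6-H6 should be stretched only slightly.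

Now the geometry of the saddle point. The calculation gives 1.45 Å for C3-H5 and 1.63 Å for O2-H6 and 1.55 Å for C5-H5 and 1.02 Å for O6-H6 at the transition state. The guess that H5 would be closer to C5 than to C3 did not hold. To put these distances into bonding terms a convention is needed: charges are IAO charges and bond orders are Wiberg bond orders in the IAO basis, at B3LYP-D3(BJ)/def2-SVP on the data set's geometries. On the hydride side, C5-H5 has made 60% of its change in bond order at the transition state, and C3-H5 has made 48% of its change in bond order. On the proton side, O6-H6 has made 17% of its change in bond order, and O2-H6 has made 16% of its change in bond order. Setting the two breaking bonds side by side, the bond order of C5-H5 at the transition state, 0.37, is smaller than that of O6-H6, 0.68. For the two forming bonds, the bond order of C3-H5 at the transition state, 0.44, is larger than that of O2-H6, 0.17. As an overall figure, the four forming and breaking bonds have made 35% of their change in bond order on average at the transition state. The moving hydrogens differ in charge: the calculation gives -0.03 e on H5 and 0.35 e on H6.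

The remaining question is how high the saddle point stands. A word on the energies comes before them: unless something else is named, an energy here is an electronic energy at B3LYP-D3/TZVP in the gas phase, and a barrier is counted from the reactant as the data set optimised it on its own. The saddle point and the energies, at B3LYP-D3/TZVP, come from the RGD1 data set, which assigned the saddle point to this reaction with a trained classifier and reports no path followed from it at a DFT level; ours, on the data set's geometries, are the bond orders and charges, at B3LYP-D3(BJ)/def2-SVP. For the forward direction the calculation gives a 47.2 kcal/mol barrier in electronic energy at B3LYP-D3/TZVP in the gas phase (above the reactant as the data set optimised it on its own). Between the two sides it gives a reaction energy of -17.9 kcal/mol in electronic energy at B3LYP-D3/TZVP in the gas phase (between the molecules of the two sides, each as the data set optimised it on its own). The way back has a reverse barrier of 65.1 kcal/mol in electronic energy at B3LYP-D3/TZVP in the gas phase (above the product as the data set optimised it on its own).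

That leaves the verdicts, item by item. On the barrier: the blind forecast of 37.0 kcal/mol for the barrier in electronic energy at B3LYP-D3/TZVP in the gas phase (above the reactant as the data set optimised it on its own) came out 10.2 kcal/mol too low. On the new bond to carbon: the blind forecast of 1.38 Å for C3-H5 at the transition state came out 0.07 Å too short, which counts as a hit. On the hydroxyl bond: the forecast of 1.10 Å for O6-H6 came out 0.08 Å too long, which counts as a hit. On the position of the saddle point: the blind forecast that the transition state would be early holds: this is an early transition state.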